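`Cl[C:5]#[N+:4][N-:3]c1ccccc1.CS(=O)(=O)[C:7](C)=[CH2:6]`

Five atoms make up the ring in which the bonds change: C5, N4 and N3 from one molecule, C6 and C7 from the other. The reaction as drawn is `Cl[C:5]#[N+:4][N-:3]c1ccccc1.CS(=O)(=O)[C:7](C)=[CH2:6]>>CS(=O)(=O)[C@@:7]1(C)[C:5](Cl)=[N:4][N:3](c2ccccc2)[CH2:6]1`. As drawn, from left to right, this step is a 1,3-dipolar cycloaddition of a nitrile imine to an alkene.

Take the chain of three atoms in `Cl[C:5]#[N+:4][N-:3]c1ccccc1`. C5 carries the chlorine and is drawn with a triple bond to N4, which bears the positive charge. N3 bears the negative charge and carries the phenyl ring. C5 and N3 are the two ends of the chain. Now the alkene, `CS(=O)(=O)[C:7](C)=[CH2:6]`. C6 is a plain methylene end, and C7 is the substituted end, with a methyl group and the methylsulfonyl group on it.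

Reading across the arrow to `C[C@@:7]1(S(C)(=O)=O)[CH2:6][N:3](c2ccccc2)[N:4]=[C:5]1Cl`, C5 is now bonded to C7 and N3 is now bonded to C6, so two bonds form: C5-C7 and N3-C6. C7-C6 drops to a single bond. C5-N4 is drawn triple on the left and double on the right. The chlorine stays on C5, the phenyl ring stays on N3, and the methyl and methylsulfonyl groups stay on C7, which is a stereocentre in the drawn ring.

Three things are left to ask: where the top of the climb lies, how high it stands and how far the new bonds have come there. For the numbers that answer this, unless the sentence names something else, read every energy as electronic energy at B3LYP-D3(BJ)/def2-SVP in the gas phase and every barrier as measured from the complex of the two partners. For the bonds, the bond orders are of Wiberg's kind, in the IAO basis and the charges are IAO charges. The path has a single stage.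

Now watch the pairs C5 and C7, and N3 and C6: at 3% of the stretch of the path in which the bonds change, the electronic energy at B3LYP-D3(BJ)/def2-SVP in the gas phase is 1.8 kcal/mol above the complex of the two partners, with C5-C7 at 2.68 Å (bond order 0.06), N3-C6 at 2.69 Å (0.07).

Where does the transition state lie? The transition state lies at 36% of the stretch of the path in which the bonds change.

And how high is it? The climb comes out as a 3.6 kcal/mol barrier at B3LYP-D3(BJ)/def2-SVP in the gas phase, in electronic energy, above the complex of the two partners, with a 5.8 kcal/mol barrier at ωB97M-V/def2-TZVP//B3LYP-D3(BJ)/def2-SVP in the gas phase, in electronic energy, above the complex of the two partners beside it.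

How far have the two forming bonds come at that transition state? The two forming bonds have made 20% of their change in bond order at the transition state, on average: by that measure (under 40% early, over 60% late) it is early; where it lies on the way, in per cent of the stretch, is another measure.

Turning again to C5-C7 and N3-C6, at 74% of the stretch of the path in which the bonds change, the electronic energy at B3LYP-D3(BJ)/def2-SVP in the gas phase is 13.1 kcal/mol below the complex of the two partners, with C5-C7 at 1.89 Å (bond order 0.71), N3-C6 at 1.93 Å (0.69). The point at 74% of that stretch is not the path's end: its energy stands 46.0 kcal/mol above the minimum at the product end of the path. The step has a reaction energy of -59.1 kcal/mol at B3LYP-D3(BJ)/def2-SVP in the gas phase, in electronic energy, between the minima at the two ends of the path.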